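Bonds to make in `CC[C:3](C)=[N+:1]=[N-:5].C1CC1[C:4]#[CH:6]>>CC[C@:3]1(C)[N:1]=[N:5][CH:6]=[C:4]1C1CC1`: C3-C4 and N5-C6, both new on the product side. The step drawn here, read from left to right, is a 1,3-dipolar cycloaddition of a diazo compound to an alkyne. Left-hand side, for my own reference: the diazo compound is a chain of three atoms, C3, N1 and N5, with a formal plus on N1 and a formal minus on the terminal N5. Its carbon end, C3, carries an ethyl group and a methyl group. The alkyne is a terminal one: C6 is the end carbon and bears a hydrogen, while C4 is the inner carbon and bears a cyclopropyl group. The pairing as drawn puts the carbon end of the diazo compound on the cyclopropyl-bearing C4, and the terminal nitrogen N5 on the hydrogen-bearing C6. Right-hand side: one neutral molecule, with a five-membered ring containing two adjacent nitrogens. No atom leaves, and no bond is lost outright. C3-N1 drops to a single bond. C4-C6, a triple bond in the alkyne, drops to a double bond. The formal charges are gone on the product side. C3 is now a ring carbon with four different substituents, drawn as one configuration. A single level serves throughout, B3LYP-D3(BJ)/def2-SVP in the gas phase, for geometries and harmonic frequencies too; a reaction energy here is the product side's energy less the reactant side's, taken between the separate, relaxed molecules of the two sides; in this class two molecules become one. For this step the calculation gives a reaction energy of -57.3 kcal/mol in electronic energy and of -52.4 kcal/mol with zero-point energy: its correction is +4.9 kcal/mol. The correction is a change in zero-point energy, the energy that every vibration keeps even at absolute zero: one molecule made from two has more vibrations than the two had together. Across all classes, over 22,029 computed steps in which two molecules become one (none larger than 28 non-hydrogen atoms), +4.5 kcal/mol is the median correction, and from +3.4 kcal/mol to +5.6 kcal/mol lie four in five; where no class is known, add 4.5 kcal/mol to the electronic reaction energy and keep a margin of 1.1 kcal/mol. That count is mostly of cycloadditions, though, and a whole class of any kind can lie outside its margin. Among 479 counted steps of this class the median correction is +4.5 kcal/mol; +3.7 kcal/mol to +5.4 kcal/mol holds four in five; this step lies inside that range. The finer rule puts the reaction energy with zero-point energy of a further step of the class at its electronic reaction energy plus 4.5 kcal/mol, margin 0.9 kcal/mol (how far that range reaches from its median); what the margin covers is the correction's spread, not the error of a reaction energy. Worked on this step, the rule by the count of molecules gives -52.8 kcal/mol; computed: -52.4 kcal/mol; 0.4 kcal/mol apart, inside the count's margin of 1.1 kcal/mol. Worked with the class's median, -57.3 kcal/mol plus 4.5 kcal/mol comes to -52.8 kcal/mol, 0.4 kcal/mol from the computed -52.4 kcal/mol, inside the class's margin of 0.9 kcal/mol; on this step neither rule is the closer.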